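`C[C@@H:9]1[CH2:2][C:1](CC#N)=[N:4]1>>C/[CH:9]=[N:4]/[C:1](CC#N)=[CH2:2]`

`COC(=O)C[C:1]1=[N:4][C@H:9](C)[CH2:2]1>>COC(=O)C[C:1](/[N:4]=[CH:9]/C)=[CH2:2]`

The pair shown is made of two reactions of a single class: from left to right as drawn, a four-electron ring opening of a 1-azetine each time.

Both reactions start from a four-membered ring of three carbon atoms and one nitrogen atom, and both end in an open chain. On the left-hand side of each, the ring runs C1, N4, C9, C2 and closes back on C1, with a double bond between C1 and N4; C9 carries a methyl group and one hydrogen, and C2 carries two hydrogens. On the right-hand side of each, the chain runs C2, C1, N4, C9, with a double bond at each end. In both members, C2-C9 breaks, and the ring is gone. C2-C1 rises to a double bond, which makes C2 a methylene end. N4-C9 rises to a double bond. C1-N4 drops to a single bond. The one group that is changed stands on C1: a methylene carrying a cyano group in the cyanomethyl member, a methylene carrying an ester group in the (methoxycarbonyl)methyl member. On both sides of each reaction the group is bonded directly to C1, an atom whose bonds change. The cyano group and the ester group themselves stand further off, one carbon away from C1.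

The four numbers rest on the structures optimised at B3LYP-D3(BJ)/def2-SVP; for both members the reaction energy is taken between the reactant and the product, each at its lowest located minimum, right-hand side less left-hand side; only the level changes; the reaction energies stay electronic and in the gas phase; reaction energies are ranked with their signs, the more negative being the lower, and not ranked at 1.0 kcal/mol or less apart.

At B3LYP/def2-SVP the cyanomethyl member shows a reaction energy of -7.3 kcal/mol, the (methoxycarbonyl)methyl member one of -6.1 kcal/mol, so that the cyanomethyl member lies 1.2 kcal/mol lower.

The reaction energies at B3LYP-D3(BJ)/def2-SVP are -7.5 kcal/mol (the cyanomethyl member) and -6.6 kcal/mol (the (methoxycarbonyl)methyl member); with a difference of 0.9 kcal/mol no lower member is named.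

The difference, the (methoxycarbonyl)methyl member's reaction energy less the cyanomethyl member's, is itself a reaction energy: that of a formal exchange, the (methoxycarbonyl)methyl member's reaction run forwards and the cyanomethyl member's run backwards.

From B3LYP/def2-SVP to B3LYP-D3(BJ)/def2-SVP, -0.2 kcal/mol is the shift of the cyanomethyl member's reaction energy and -0.5 kcal/mol that of the (methoxycarbonyl)methyl member's; the difference between the two changes by 0.3 kcal/mol, from +1.2 kcal/mol to +0.9 kcal/mol.

Within the class (399 counted pairs from 336 reactions), 0.3 kcal/mol is the median size of a difference's change, 1.0 kcal/mol that of a reaction energy's shift; in eight pairs out of ten the change is 0.7 kcal/mol or less; for the 312 pairs that can be ranked at B3LYP/def2-SVP, the ranking at B3LYP-D3(BJ)/def2-SVP is the same in 297, reversed in 1 and too close to call in 14; that count includes this pair.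

In the case of one more pair from this class, estimate the difference at B3LYP-D3(BJ)/def2-SVP by the one at B3LYP/def2-SVP; eight times out of ten the two lie within 0.7 kcal/mol; of the 312 ranked pairs the ranking survives in 297; the 0.3 kcal/mol of a difference compares with 1.0 kcal/mol for a reaction energy on its own: at least double; the 0.7 kcal/mol reflects how the differences scatter, not how accurate either level is.

This pair: a change of 0.3 kcal/mol in the difference, within the 0.7 kcal/mol that covers eight pairs in ten; at B3LYP/def2-SVP the lower reaction energy belongs to the cyanomethyl member; at B3LYP-D3(BJ)/def2-SVP the call is too close.

How often such an estimate holds was counted on some computed cases of the class; for further cases it may hold less often.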